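`N/[N:8]=[CH:3]/[N:7]=[CH2:9]`

The bonds to make and unmake are C9-N8, C9-N7, C3-N7 and C3-N8, all to be read from this reaction: `N/[N:8]=[CH:3]/[N:7]=[CH2:9]>>N[N:8]1[CH2:9][N:7]=[CH:3]1`. The steps of its class are taken from two public data sets and computed anew: those in which the same pattern of bonds between the same elements forms, breaks and changes in order. The reactant, `[CH2:9]=[N:7]/[CH:3]=[N:8]/N`, is an open chain and a neutral molecule, with no formal charge on any atom. N8 carries a double bond to C3, C3 a single bond to N7, and N7 a double bond to C9. An amino group sits on N8, joined through a nitrogen-nitrogen single bond, and N8 bears no hydrogen. C3 bears one hydrogen. N7 bears none. C9 bears two hydrogens and is the methylene end of the chain. N8 and C9 stand at the two ends of the four-atom stretch, and in the reactant they share no bond. The new bond C9-N8 joins those two ends. C9-N7 drops to a single bond, C3-N8 drops to a single bond, and C3-N7 rises to a double bond. One bond forms and none breaks outright, so the other three changes are changes of bond order. The amino group stands outside this list of changes: its nitrogen-nitrogen bond appears on both sides of the reaction as drawn. At the saddle point the reacting atoms form a ring of four atoms. The product, `N[N:8]1[CH:3]=[N:7][CH2:9]1`, holds a new ring of four atoms, made up of N8, C3, N7 and C9. The amino group stays on N8, now a ring nitrogen with three single bonds, and C9 is now a ring methylene. Counted from the minimum at the reactant end of the path: electronic energies, gas phase, geometries from B3LYP-D3(BJ)/def2-SVP throughout. At M06-2X/def2-TZVP this step's barrier is 35.9 kcal/mol, at ωB97M-V/def2-TZVP 34.5 kcal/mol: a move by -1.4 kcal/mol. Among the 33 steps of its class computed alike the median move is -1.9 kcal/mol; between -2.3 kcal/mol and -1.4 kcal/mol lie eight of ten: this step lies at the upper edge of that span. A next step of this class computed alike: its barrier at M06-2X/def2-TZVP plus the class's median, give or take 0.5 kcal/mol, is what to expect at ωB97M-V/def2-TZVP: it held in eight of ten or more of these steps. For this step the sum is 34.0 kcal/mol and the barrier at ωB97M-V/def2-TZVP 34.5 kcal/mol: 0.5 kcal/mol apart, within the allowance; taken as it is, the barrier at M06-2X/def2-TZVP misses that at ωB97M-V/def2-TZVP by 1.4 kcal/mol; this step is itself among the 33 steps counted.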